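What do all four paths have in common? They start from the same two molecules, the dipole `CC[N+:4](=[CH2:9])[O-:5]` and the imine `FC(F)(F)[N:1]=[CH2:3]`. The dipole carries a positive formal charge on N4, which also bears the ethyl group, and its two ends are C9 and the negatively charged O5. The imine has a double bond between C3 and N1, and the trifluoromethyl group stands on N1. However the two molecules meet, each end of the dipole must bond to one end of the imine. In all four paths two bonds form, C9-N4 drops to a single bond and C3-N1 drops to a single bond. Each product as drawn has a ring of five atoms.

What has to be known next is which end meets which. One way runs `CC[N+:4](=[CH2:9])[O-:5].FC(F)(F)[N:1]=[CH2:3]>>CC[N:4]1[CH2:9][CH2:3][N:1](C(F)(F)F)[O:5]1`. Here C9-C3 and O5-N1 form, and two paths bear these bonds: the exo carbon to dipole carbon path and the endo carbon to dipole carbon path.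

For the exo carbon to dipole carbon path and for the endo carbon to dipole carbon path alike: this way round is one of two ways in which these two partners could add; calculation alone does not settle which way such partners take in an experiment.

The other way runs `CC[N+:4](=[CH2:9])[O-:5].FC(F)(F)[N:1]=[CH2:3]>>CC[N:4]1[CH2:9][N:1](C(F)(F)F)[CH2:3][O:5]1`. Here C9-N1 and O5-C3 form, and again two paths bear these bonds: the exo carbon to dipole oxygen path and the endo carbon to dipole oxygen path. The names exo and endo mark a difference of shape. In the exo paths the trifluoromethyl group on N1 points away from the dipole's middle atom, N4, and in the endo paths it points to the side of N4.

That leaves three open questions. Which pairing of ends has the lower barrier, and by how much? Within one pairing, how far apart do exo and endo stand? And does the reaction energy of each product have anything to do with the barrier?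

A sceptic looks at the geometry before any energy: how far have the new bonds come at each transition state? Bond orders are Wiberg bond orders in the IAO basis, at B3LYP-D3(BJ)/def2-SVP. The saddle point of the pairing that joins two carbons has lengths of 1.88 Å for C9-C3 and 2.29 Å for O5-N1 at the transition state of the exo carbon to dipole carbon path, and on average the two forming bonds stand at 44% of their change in bond order. For the exo structure of the other pairing, the calculation finds lengths of 2.21 Å for C9-N1 and 1.80 Å for O5-C3 at the transition state of the exo carbon to dipole oxygen path, and on average the two forming bonds stand at 43% of their change in bond order. Its endo counterpart has lengths of 2.09 Å for C9-N1 and 1.84 Å for O5-C3 at the transition state of the endo carbon to dipole oxygen path, and on average the two forming bonds stand at 43% of their change in bond order. Then come lengths of 1.87 Å for C9-C3 and 2.38 Å for O5-N1 at the transition state of the endo carbon to dipole carbon path, and on average the two forming bonds stand at 41% of their change in bond order.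

Now the heights. What follows is electronic energy at ωB97M-V/def2-TZVP on geometries from B3LYP-D3(BJ)/def2-SVP in the gas phase wherever nothing else is named, with each barrier counted from the separated molecules. How high is each barrier? As computed, in rising order of the barrier in electronic energy above the separated molecules at ωB97M-V/def2-TZVP//B3LYP-D3(BJ)/def2-SVP in the gas phase: the endo carbon to dipole oxygen path, 2.0 kcal/mol; the exo carbon to dipole oxygen path, 3.9 kcal/mol; the exo carbon to dipole carbon path, 13.3 kcal/mol; the endo carbon to dipole carbon path, 14.8 kcal/mol.

Which shape has the edge within the pairing that forms O5-C3? Set side by side, the barrier in electronic energy above the separated molecules at ωB97M-V/def2-TZVP//B3LYP-D3(BJ)/def2-SVP in the gas phase of the endo carbon to dipole oxygen path lies 1.9 kcal/mol below that of the exo carbon to dipole oxygen path. Of these two, the endo carbon to dipole oxygen path is favoured over the exo carbon to dipole oxygen path, of the paths computed. And between the two pairings? Here the barrier in electronic energy above the separated molecules at ωB97M-V/def2-TZVP//B3LYP-D3(BJ)/def2-SVP in the gas phase of the endo carbon to dipole oxygen path lies 11.3 kcal/mol below that of the exo carbon to dipole carbon path.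

What sets these transition states apart? The sceptic asks where on the path they stand. The transition state is central in all four paths. Do the two new bonds keep pace with each other? In rising order of the synchronicity at the transition state: the endo carbon to dipole carbon path, 0.57; the exo carbon to dipole carbon path, 0.66; the exo carbon to dipole oxygen path, 0.75; the endo carbon to dipole oxygen path, 0.84. And in the two paths that form C9-C3, which bond has come further? In the calculation, C9-C3 is further along than O5-N1 at the transition state of the exo carbon to dipole carbon path, and at the transition state of the endo carbon to dipole carbon path, C9-C3 is further along than O5-N1.

Now the reaction energies of the two product rings. In rising order of the reaction energy in electronic energy between the separate, relaxed molecules of the two sides at ωB97M-V/def2-TZVP//B3LYP-D3(BJ)/def2-SVP in the gas phase: the endo carbon to dipole oxygen path, -30.6 kcal/mol, and the exo carbon to dipole oxygen path, -30.1 kcal/mol, about the same; the endo carbon to dipole carbon path, -2.3 kcal/mol, and the exo carbon to dipole carbon path, -2.3 kcal/mol, about the same.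

Does the reaction energy go along with the barrier here?

Among the four paths, in every pair that differs in both, the lower barrier in electronic energy above the separated molecules at ωB97M-V/def2-TZVP//B3LYP-D3(BJ)/def2-SVP in the gas phase goes with the lower reaction energy between the separate, relaxed molecules of the two sides; in two further pairs the barrier differs though the reaction energy does not.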